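One bond has to be made and one broken in `C1O[CH:7]=[N:3][C@H:5]2C[C@@H:1]12>>C1O[C@H:7]2[N:3]=[CH:5]C[C@@H:1]12`. C1-C7 forms. C1-C5 breaks. What is called its class here: steps of two public data sets, computed anew, whose bonds form, break and change in order between the same elements and in the same pattern as this one's. The reactant is a neutral bicycle of two rings that share the C1-C5 bond. One is a three-membered ring of carbon atoms: C1, C5 and a methylene carbon. The other is a six-membered ring that runs from C1 through a second methylene carbon to the ring oxygen, on to C7 and N3, then to C5 and back to C1. C7 bears one hydrogen, the ring oxygen and a double bond to N3. N3 bears no hydrogen and is joined to C5 by a single bond. C5 and C1 each bear one hydrogen, and these two atoms are the stereocentres as drawn. The four reacting atoms make up the chain C1, C5, N3, C7, and in the step C1 moves from one end of the C5, N3, C7 unit to the other. N3-C5 rises to a double bond, and C7-N3 drops to a single bond. At the saddle point C1, C5, N3 and C7 form a ring of four atoms. The product is an isomer of the reactant with two new rings that share the new C1-C7 bond: a four-membered ring of C1, C7, the oxygen and the methylene carbon next to it, and a five-membered ring of C1, C7, N3, C5 and the other methylene carbon. C7 now bears hydrogen, oxygen, N3 and C1, and it is a stereocentre beside C1. Both barriers are electronic energies in the gas phase, counted from the minimum at the reactant end of the path, on geometries from B3LYP-D3(BJ)/def2-SVP. From B3LYP/def2-SVP to B3LYP-D3(BJ)/def2-SVP this step's barrier goes from 89.8 kcal/mol to 89.9 kcal/mol: by +0.1 kcal/mol. Over 135 steps of the class, computed alike, that change has a median of -0.6 kcal/mol; its middle eight tenths run from -1.4 kcal/mol to +0.3 kcal/mol: this step lies inside that span. A next step of this class computed alike: its barrier at B3LYP/def2-SVP plus the class's median, give or take 0.9 kcal/mol, is what to expect at B3LYP-D3(BJ)/def2-SVP: it held in eight of ten or more of these steps. For this step the sum is 89.2 kcal/mol and the barrier at B3LYP-D3(BJ)/def2-SVP 89.9 kcal/mol: 0.7 kcal/mol apart, within the allowance; taken as it is, the barrier at B3LYP/def2-SVP misses that at B3LYP-D3(BJ)/def2-SVP by 0.1 kcal/mol; this step is itself among the 135 steps counted.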